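Look at the drawing: `s1c(c([c:3]([c:1]1[CH3:4])CC)C(=O)OC)NS(=O)(c1ccc(cc1)C)=O.O=C1c2ccccc2C(=O)[N:7]1[O:2]>>O=C(OC)c1[c:3](CC)[c:1]([CH2:4])sc1NS(=O)(=O)c1ccc(cc1)C.[OH:2][N:7]1C(=O)c2c(C1=O)cccc2`. On the left you have the substrate, a thiophene ring with four substituents. Ring carbon C1 stands beside the sulfur and carries the methyl group with C4. Its neighbour C3 carries an ethyl group, the next ring carbon bears the ester group, and the carbon on the other side of the sulfur bears the sulfonamide nitrogen. The partner is the phthalimide oxyl, with the radical drawn on O2, which is bonded to the imide nitrogen N7. On the right, C4 is a radical centre and O2 carries the former H4. What has to change between the two sides? H4-O2 forms and C4-H4 breaks.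

The drawing shows a hydrogen atom transfer to the phthalimide N-oxyl radical.

Now imagine you have only this drawing. The forecaster had the drawings, the bonds that change, the method and the questions, and no number. How high would the barrier be? The forecaster reasoned that the radical at C4 would spread into the ring through C1 and C3 and onto the sulfur. The forecaster inferred that the C4-H4 bond would be about as weak as a benzylic one, or slightly weaker. The forecaster judged that the new oxygen-hydrogen bond would have comparable strength, so it expected a step close to thermoneutral. The forecaster expected the ring to suit the electrophilic oxyl because charge would move toward the oxyl at the saddle point. The forecaster assumed an electronic barrier like those at benzylic positions. The forecaster reasoned that the loss of zero-point energy would lower that barrier somewhat. The forecaster judged that the entropy penalty would be small because the partners would be associated at the reference. The forecaster concluded with one figure for the free energy barrier.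

And the transition state? A step close to thermoneutral should place the hydrogen about evenly between carbon and oxygen, with both bonds stretched. The forecaster reasoned that the carbon-hydrogen distance should be the longer of the two because that bond is inherently longer.

Time for the calculation. Counting starts at the two partners' complex, with gas-phase free energy (298 K, 1 atm, Grimme's treatment of low modes). OrbMol v2 (a neural network potential) yielded both energies and geometries. The potential stands in for ωB97M-V with def2-TZVPD. Each electronic energy carries a correction from a small network trained on similar steps at the potential's target DFT level.

How high is the climb? This step has a 15.8 kcal/mol barrier, and the blind forecast of 14.0 kcal/mol for the barrier proved 1.8 kcal/mol too low. For the whole step you get an energy of reaction of 3.5 kcal/mol, from one end of the path to the other, the products lying together as one complex. At this level, from complex to complex, the step is more uphill than the forecaster's guess of close to thermoneutral. The barrier starts from one arrangement and conformer of the partners, and a lower one is not ruled out.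

What about the bonds that the drawing leaves alone? On the substrate's framework, the optimised structures show a C1-C4 separation of 1.50 Å at the path's reactant end, C1-C4 at 1.44 Å at the transition state and C1-C4 at 1.38 Å at the end of the path. The neighbouring ring bond gives C3-C1 at 1.36 Å at the reactant end of the path, C3-C1 at 1.39 Å at the transition state and C3-C1 at 1.41 Å in the path's last minimum. On the partner's side you read N7-O2 at 1.25 Å at the path's reactant end, N7-O2 at 1.32 Å in the transition structure and N7-O2 at 1.36 Å at the path's end.

Now the hydrogen itself. On the oxygen side the computation gives H4-O2 of length 0.98 Å in the path's last minimum. The same bond gives H4-O2 of length 1.30 Å at the saddle, and the forecast of 1.20 Å for H4-O2 turned out 0.10 Å too short.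

And the carbon side? Here you find a C4-H4 separation of 1.09 Å at the path's start. The hydrogen's bond to carbon shows C4-H4 measuring 1.28 Å at the transition state, and the forecast of 1.30 Å for C4-H4 came out 0.02 Å too long. Thermal terms come from the potential without the correction.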